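The forecaster had only the drawn structures, the list of bonds that change, and the method to be used. It had no geometry, no energy and no bond order. The two reactants are `N=[C:6]=[O:7]` and `O[C:5]#[CH:4]`, and the product is the single molecule `[H]/N=[C:6]1/[O:7][CH:4]=[C:5]1O`. Reading the drawings side by side, C5-C6 forms and C4-O7 forms, so a ring of four atoms closes. C6-O7 drops to a single bond, and C4-C5 drops from a triple to a double bond. The hydroxyl group stands on C5, and C4 carries the hydrogen. In the product C6 keeps its double bond to nitrogen outside the ring.

The forecaster reasoned that the hydroxyl group pushes electron density onto C4, and it reasoned that C5 is thereby left as the poorer end of the alkyne. In the other reactant it thought C6 to be the electrophilic atom and O7 the donor. To the forecaster this pairing of atoms was therefore a mismatched one. It expected that mismatch to add to the cost of closing a small ring and of bending two linear molecules, so the barrier should be above that of an ordinary thermal cycloaddition. For the geometry the forecaster argued that the carbon end of the cumulated reactant is the more reactive site, so the carbon-carbon contact should be the tighter of the two and the carbon-oxygen contact the looser. The forecaster pictured both reactants as bent and the ring as partly built. It would therefore place the transition state as central between the two sides.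

Next comes the calculation, geometry to begin with. The saddle point has its reacting atoms in a ring of four, with C5-C6 at 1.73 Å and C4-O7 at 2.18 Å at the transition state. A word on terms: by bond order is meant the Wiberg bond order in the IAO basis, by charge the IAO charge, at B3LYP-D3(BJ)/def2-SVP on the data set's geometries. For the two new bonds the calculation gives a bond order of 0.58 for C5-C6 at the transition state and a bond order of 0.22 for C4-O7. For the other two bonds of the ring it gives a bond order of 1.49 for C6-O7 and a bond order of 2.01 for C5-C4. On how far each new bond has come: C5-C6 has made 58% of its change in bond order, and C4-O7 has made 22% of its change in bond order. For the pair as a whole, on average the two forming bonds stand at 40% of their change in bond order. For the charges on two of the ring atoms the calculation gives a charge of 0.45 e on C6 and a charge of -0.48 e on O7. The other two ring atoms carry a charge of -0.04 e on C4 and a charge of 0.11 e on C5.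

The energies need their convention: barriers are counted from the separate reactants, each as the data set optimised it on its own; unless something else is named they are given in electronic energy, in the gas phase, at B3LYP-D3/TZVP. The energies are the RGD1 data set's own, at B3LYP-D3/TZVP; the set assigned the saddle point to this reaction with a trained classifier and reports no path followed from it at a DFT level; bond orders and charges are ours, at B3LYP-D3(BJ)/def2-SVP on the data set's geometries. The calculation gives a 55.9 kcal/mol barrier in electronic energy at B3LYP-D3/TZVP in the gas phase (above the separate reactants, each as the data set optimised it on its own). For the balance between the two sides it gives a reaction energy of 6.2 kcal/mol in electronic energy at B3LYP-D3/TZVP in the gas phase (between the molecules of the two sides, each as the data set optimised it on its own). Opening the ring again meets a reverse barrier of 49.7 kcal/mol in electronic energy at B3LYP-D3/TZVP in the gas phase (above the product as the data set optimised it on its own).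

That leaves the four guesses, item by item. On the height of the barrier, the blind forecast of 38.0 kcal/mol for the barrier in electronic energy at B3LYP-D3/TZVP in the gas phase (above the separate reactants, each as the data set optimised it on its own) came out 17.9 kcal/mol too low. On the carbon-carbon contact, the blind forecast of 2.05 Å for C5-C6 at the transition state came out 0.32 Å too long. On the carbon-oxygen contact, the forecast of 2.20 Å for C4-O7 came out 0.02 Å too long, which counts as a hit. On the look of the saddle point, the blind forecast that the transition state would be central does not hold: the transition state is early.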